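`CCc1cccc([C:8]2=[CH:6][C:7](=[O:10])[C:9](=[O:3])[O:5]2)c1`

A: On C8 sits a phenyl ring carrying an ethyl group, and C6 next to it bears one hydrogen. C7 holds O10 and C9 holds O3, two carbonyl groups side by side, and O5 links C9 to C8 in a five-membered ring. The step as drawn is `CCc1cccc([C:8]2=[CH:6][C:7](=[O:10])[C:9](=[O:3])[O:5]2)c1>>CCc1cccc([C:8]([CH:6]=[C:7]=[O:10])=[O:5])c1.[C-:9]#[O+:3]`.

B: What kind of step is that?

A: As drawn, from left to right, this step is a loss of carbon monoxide from a furan-2,3-dione to an alpha-oxoketene.

B: Which bonds does it touch?

A: O5-C9 breaks and C9-C7 breaks, and C9 leaves with O3 as carbon monoxide. O5-C8 rises to a double bond, C7-C6 rises to a double bond, C9-O3 rises to a triple bond, and C6-C8 drops to a single bond. The phenyl ring stays on C8.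

B: Where was the geometry found?

A: The saddle point and the minima on both sides were optimised at B3LYP-D3(BJ)/def2-SVP. Every other level here is a single point on those geometries.

B: Then the open questions are these. What does going to B3LYP-D3(BJ)/6-31G(d) do to the barrier of this step? What does going to ωB97M-V/def2-TZVP do to it? How high is the barrier at each level, and what does the reaction energy come to?

A: Barriers are counted from the reactant at its lowest located minimum; unless something else is named they are given in electronic energy, in the gas phase, at B3LYP-D3(BJ)/def2-SVP. Start with the change of basis set: set against B3LYP-D3(BJ)/def2-SVP, B3LYP-D3(BJ)/6-31G(d)//B3LYP-D3(BJ)/def2-SVP moves the barrier, counted from the reactant at its lowest located minimum, by 0.9 kcal/mol, which counts as about the same, both in electronic energy in the gas phase.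

B: And the other functional, which comes with its own basis set?

A: Set against B3LYP-D3(BJ)/def2-SVP, ωB97M-V/def2-TZVP//B3LYP-D3(BJ)/def2-SVP moves the barrier, counted from the reactant at its lowest located minimum, by 0.2 kcal/mol, which counts as about the same, both in electronic energy in the gas phase.

B: Those are shifts. What are the barriers themselves?

A: The barrier in electronic energy above the reactant at its lowest located minimum in the gas phase, always with the saddle point and the minima on both sides as optimised at B3LYP-D3(BJ)/def2-SVP, comes to 28.7 kcal/mol at B3LYP-D3(BJ)/def2-SVP, 27.8 kcal/mol at B3LYP-D3(BJ)/6-31G(d) and 28.5 kcal/mol at ωB97M-V/def2-TZVP.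

B: And the reaction energies?

A: The step carries a reaction energy in electronic energy between the separate, relaxed molecules of the two sides at B3LYP-D3(BJ)/def2-SVP in the gas phase that comes to 22.7 kcal/mol. Next comes a reaction energy in electronic energy between the separate, relaxed molecules of the two sides at B3LYP-D3(BJ)/6-31G(d)//B3LYP-D3(BJ)/def2-SVP in the gas phase that comes to 23.1 kcal/mol. For the third level, the calculation has a reaction energy in electronic energy between the separate, relaxed molecules of the two sides at ωB97M-V/def2-TZVP//B3LYP-D3(BJ)/def2-SVP in the gas phase that comes to 14.7 kcal/mol.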